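In the reaction `CCC[C:4](COC)=[O+:8][BH3-:9]>>CCC[C@H:4](COC)[O:8][BH2:9]`, the bond to be made is H9-C4 and the bond to be broken is B9-H9. The step drawn here, read from left to right, is a hydride shift from boron to carbon in the Lewis adduct of a borane and a carbonyl compound. The reactant `[BH3-:9][O+:8]=[C:4](CCC)COC` is built from a ketone and a borane unit joined through the carbonyl oxygen: O8 is bonded to B9 by a single bond and to C4 by a double bond. As drawn, O8 carries a formal positive charge and B9 a formal negative charge, so the adduct is neutral overall. B9 bears three hydrogens, and H9 is one of these three; the other two stay on boron throughout the step. C4 is the carbonyl carbon, and beside O8 it bears two different carbon substituents: a straight propyl chain and a methoxymethyl group, whose ether oxygen is separated from C4 by one methylene unit. That ether oxygen and both carbon chains take part in none of the bonds that change. B9 and C4 are both attached to O8, so H9 passes between two atoms that share one neighbour, and the change takes place within the chain B9, O8, C4. Neither side of the drawn reaction contains a ring. C4-O8 drops to a single bond. In the product `[BH2:9][O:8][C@H:4](CCC)COC`, the new bond is H9-C4: C4 now bears four different groups, the former H9, O8, the propyl chain and the methoxymethyl group, and is a stereocentre, drawn with one defined configuration. B9 now bears two hydrogens and O8, and both formal charges are gone from the drawing. Gas phase, electronic energies, barriers from the reactant at its lowest located minimum; the geometries come from B3LYP-D3(BJ)/def2-SVP. From B3LYP/def2-SVP to B3LYP-D3(BJ)/def2-SVP this step's barrier goes from 19.2 kcal/mol to 17.3 kcal/mol: by -1.9 kcal/mol. The 120 steps of its class computed alike show -1.0 kcal/mol in the median for that change, eight of ten between -1.9 kcal/mol and -0.5 kcal/mol: this step lies at the lower edge of that span. What to allow for on a next step of this class computed alike: 0.9 kcal/mol around the barrier at B3LYP/def2-SVP with the class's median added, as in eight of ten or more of these steps. This step's own sum, 18.2 kcal/mol, misses its barrier at B3LYP-D3(BJ)/def2-SVP by 0.9 kcal/mol: within the allowance; taken as it is, the barrier at B3LYP/def2-SVP misses that at B3LYP-D3(BJ)/def2-SVP by 1.9 kcal/mol; this step is itself among the 120 steps counted.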